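The forecaster thought the double bond in the three-membered ring was the place to start, since its opening should make the addition strongly exothermic. As drawn, from left to right, this step is a 1,3-dipolar cycloaddition of a nitrile ylide to an alkene. Partner A is `[CH2-:4][N+:8]#[C:7]c1ccccc1`, which bears C4, C7 and N8, and partner B is `[CH:5]1=[CH:1]C1`, which bears C1 and C5. C7 carries the phenyl ring, and N8 stands between C7 and C4. Two new bonds form, C7-C1 and C4-C5, and C1-C5 drops to a single bond while C7-N8 drops from a triple to a double bond. The drawn product has a five-membered ring fused to the three-membered ring.

Now for what somebody holding only these drawings would make of them. The forecaster pictured partner A as an electron-rich and highly polarizable dipole. It reasoned that C4 would be the reactive end, which is probably mistaken, as the more nucleophilic end of such a nitrile ylide is usually the nitrile carbon, C7. The phenyl group on C7 should delocalize charge, but in the forecaster's view it should still leave C4 as the reactive end. The forecaster judged C1 and C5 to be equivalent, so the difference between the two forming bonds should come from the dipole alone. C4-C5 should then be clearly the shorter forming bond at the transition state. C7-C1 should stay longer, with its carbon carrying the phenyl group and, the forecaster mistakenly thought, more saturated; the triply bonded C7 is in fact less saturated than C4. The forecaster argued that a reactive dipole and a strongly exothermic addition should place the transition state early on the path. Both forming bonds should then still be long, and both partners should be only modestly distorted. From the complex of the two partners, the electronic climb should be small.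

Now the calculation, geometry first. The optimised saddle point has C7-C1 at 2.51 Å at the transition state. The forecast of 2.55 Å for C7-C1 is 0.04 Å longer than the calculated value and counts as a hit. Next comes the bond at the methylene end, where the structure has C4-C5 at 2.62 Å. The forecast of 2.25 Å for C4-C5 is 0.37 Å shorter than the calculated value. Side by side, C7-C1 at the transition state, 2.51 Å, is shorter than C4-C5, 2.62 Å. The forecast that C4-C5 would be clearly the shorter forming bond does not hold. For scale, the product structure has C7-C1 at 1.50 Å at the product end of the path and C4-C5 at 1.53 Å.

How many stages are there? The path runs in one stage.

Energies now. Unless something else is named, an energy here is an electronic energy at ωB97X-D/def2-TZVP on geometries from B3LYP-D3(BJ)/def2-SVP in the gas phase, and a barrier is counted from the complex of the two partners. Between the two ends lies a reaction energy of -101.1 kcal/mol in electronic energy between the minima at the two ends of the path at ωB97X-D/def2-TZVP//B3LYP-D3(BJ)/def2-SVP in the gas phase. The step itself costs a barrier in electronic energy above the complex of the two partners at ωB97X-D/def2-TZVP//B3LYP-D3(BJ)/def2-SVP in the gas phase that comes to 5.2 kcal/mol. The blind forecast of 7.0 kcal/mol for the barrier in electronic energy above the complex of the two partners at ωB97X-D/def2-TZVP//B3LYP-D3(BJ)/def2-SVP in the gas phase lies 1.8 kcal/mol over the calculated value and counts as a hit.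

What goes into that climb? On the cost side, the electronic distortion energy of partner A at B3LYP-D3(BJ)/def2-SVP in the gas phase, 6.0 kcal/mol, is larger than that of partner B, 2.7 kcal/mol. The other side of the ledger is an electronic interaction energy of -9.9 kcal/mol between the two distorted partners at the transition state at B3LYP-D3(BJ)/def2-SVP in the gas phase.

A note on the orbitals, for later. Partner A has the HOMO of partner A at -5.4 eV at B3LYP-D3(BJ)/def2-SVP and the LUMO of partner A at -1.6 eV at B3LYP-D3(BJ)/def2-SVP. Partner B has the HOMO of partner B at -6.9 eV at B3LYP-D3(BJ)/def2-SVP and the LUMO of partner B at 0.1 eV at B3LYP-D3(BJ)/def2-SVP. Crossing between the two, the gap from the HOMO of partner A to the LUMO of partner B at B3LYP-D3(BJ)/def2-SVP, 5.5 eV, and the gap from the HOMO of partner B to the LUMO of partner A at B3LYP-D3(BJ)/def2-SVP, 5.4 eV, are about the same.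

Last question: how far have the bonds come? By bond order is meant the Wiberg bond order in the IAO basis, by charge the IAO charge, at B3LYP-D3(BJ)/def2-SVP. For the new bonds, the bond order of C7-C1 at the transition state, 0.18, and that of C4-C5, 0.17, are about the same. On the bonds already present, the structure has a bond order of 1.74 for C1-C5 at the transition state and a bond order of 1.51 for C4-N8. C7-C1 has made 16% of its change in bond order, and C4-C5 has made 15% of its change in bond order. The two forming bonds have made 16% of their change in bond order on average. Alongside stands a synchronicity of 0.98 at the transition state. C7-C1 and C4-C5 are about equally far along at the transition state. The blind forecast that the transition state would be early holds: the transition state is early.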